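How high is the barrier of this step, when one saddle point seems to carry several numbers?

Let us begin with the drawing: `[CH:2]#[N+:1][CH2-:7].CC(C)(C)O[C:8](C)=[CH2:9]>>CC(C)(C)O[C@@:8]1(C)[CH2:7][N:1]=[CH:2][CH2:9]1`. On the left, C7 is a methylene end with the formal negative charge. It sits on N1, which has the formal positive charge and a triple bond to C2, a carbon with one hydrogen. In the partner, C8 carries a methyl group and a tert-butoxy group, while C9 is the bare methylene end of the double bond. Two bonds must form, C2-C9 and C7-C8, and C9-C8 drops to a single bond. The product on the right has a five-membered ring holding a carbon-nitrogen double bond.

As drawn, from left to right, this step is a 1,3-dipolar cycloaddition of a nitrile ylide to an alkene.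

The forecaster reasoned that the ylide was highly reactive and would pair best with an electron-poor alkene. It reasoned that the oxygen lone pair pushed density onto C9, so the orbital match should be mediocre. The forecaster expected the tert-butoxy group at C8 to raise the barrier somewhat, but the reactivity of the ylide should keep the climb in check. For the overall energy, the forecaster thought that two pi bonds would be traded for two new carbon-carbon single bonds and a stable ring. Substitution at C8 should trim the energy released slightly.

To put numbers on the step, here the level is ωB97M-V/def2-TZVP//B3LYP-D3(BJ)/def2-SVP in the gas phase, energies are told in electronic energy and a barrier is measured from the separated molecules, save where something else is named. The calculation arrives at a barrier that comes to 14.2 kcal/mol above the separated molecules, in electronic energy at ωB97M-V/def2-TZVP//B3LYP-D3(BJ)/def2-SVP in the gas phase. For this first number, the blind forecast of 13.0 kcal/mol for the barrier in electronic energy above the separated molecules at ωB97M-V/def2-TZVP//B3LYP-D3(BJ)/def2-SVP in the gas phase turned out 1.2 kcal/mol too low, which counts as a hit.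

Now we go through the kinds of energy, one at a time. Zero-point energy is the vibrational energy a molecule keeps even at the bottom of its potential well. With that term included, the step has a barrier that comes to 15.5 kcal/mol above the separated molecules, in electronic energy with zero-point energy at ωB97M-V/def2-TZVP//B3LYP-D3(BJ)/def2-SVP in the gas phase. Next in line is a barrier that comes to 14.7 kcal/mol above the separated molecules, in enthalpy at ωB97M-V/def2-TZVP//B3LYP-D3(BJ)/def2-SVP in the gas phase. Free energy then brings a barrier that comes to 27.6 kcal/mol above the separated molecules, in free energy (harmonic, 1 atm) at ωB97M-V/def2-TZVP//B3LYP-D3(BJ)/def2-SVP in the gas phase. With the low modes treated differently, the step shows a barrier that comes to 28.0 kcal/mol above the separated molecules, in free energy (low modes after Grimme, 1 atm) at ωB97M-V/def2-TZVP//B3LYP-D3(BJ)/def2-SVP in the gas phase. The standard state is the final choice, and the harmonic treatment there gives a barrier that comes to 25.7 kcal/mol above the separated molecules, in free energy (harmonic, 1 M) at ωB97M-V/def2-TZVP//B3LYP-D3(BJ)/def2-SVP in the gas phase. The low-mode treatment there gives a barrier that comes to 26.1 kcal/mol above the separated molecules, in free energy (low modes after Grimme, 1 M) at ωB97M-V/def2-TZVP//B3LYP-D3(BJ)/def2-SVP in the gas phase.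

And where does the step lead? The path ends with a -68.1 kcal/mol reaction energy between the minima at the two ends of the path, in electronic energy at ωB97M-V/def2-TZVP//B3LYP-D3(BJ)/def2-SVP in the gas phase. A second value is a -59.7 kcal/mol reaction energy between the minima at the two ends of the path, in electronic energy at B3LYP-D3(BJ)/def2-SVP in the gas phase. The third entry is a -70.2 kcal/mol reaction energy between the separate, relaxed molecules of the two sides, in electronic energy at ωB97M-V/def2-TZVP//B3LYP-D3(BJ)/def2-SVP in the gas phase. On the energy of the whole step, the blind forecast of -62.0 kcal/mol for the reaction energy in electronic energy between the separate, relaxed molecules of the two sides at ωB97M-V/def2-TZVP//B3LYP-D3(BJ)/def2-SVP in the gas phase turned out 8.2 kcal/mol too high.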